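Start with the groups on the ring of `CC(C)[C:8]1=[CH:6][C@@H:9](C)[O:4][C:7](=O)[CH2:2]1`. An isopropyl group stands on C8, one end of the ring's carbon-carbon double bond, and C6, the other end, carries a hydrogen. C9, next to C6, is the stereocentre: it bears a methyl group and a hydrogen and is bonded to the ring oxygen O4. O4 is joined to C7, the carbon of the ester group, which also holds the carbonyl oxygen. C2, a methylene carbon, is bonded to both C7 and C8. As drawn, the ring has six members, and it is a cyclic ester.

The reaction as drawn is `CC(C)[C:8]1=[CH:6][C@@H:9](C)[O:4][C:7](=O)[CH2:2]1>>CC(C)[C:8](/[CH:6]=[CH:9]\C)=[CH2:2].O=[C:7]=[O:4]`. The right-hand side holds two molecules. Carbon dioxide, `O=[C:7]=[O:4]`, takes C7, O4 and the carbonyl oxygen out of the ring. The four remaining ring carbons, C2, C8, C6 and C9, stay joined in one chain and make up the diene `[CH2:2]=[C:8](/[CH:6]=[CH:9]\C)C(C)C`. Two ring bonds must break to release the carbon dioxide: C2-C7 on the carbon side of the ester group and C9-O4 on its oxygen side. The diene carries double bonds at C2-C8 and C6-C9, and C8-C6 is the single bond between them. C8 and C6 are its inner carbons and C2 and C9 its outer ones, so the isopropyl group stands on an inner carbon and the methyl group on an outer one. C9, a stereocentre in the reactant, is an alkene carbon in the diene. The carbonyl oxygen carries no label, and its double bond to carbon stands on both sides of the arrow. One saddle point links the ring to the two products. How high does it stand?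

Each number in a solvent rests on single points at the gas-phase geometries, in electronic energy at B3LYP-D3(BJ)/def2-SVP, and is set against the gas phase; the barrier is counted from the minimum at the reactant end of the path; up to 0.5 kcal/mol counts as about the same. For this ring opening the calculation gives a barrier of 40.8 kcal/mol in the gas phase. In the conductor-like model acetonitrile lowers the barrier by 3.4 kcal/mol and toluene lowers it by 1.7 kcal/mol. In SMD acetonitrile lowers the barrier by 2.7 kcal/mol and toluene lowers it by 1.1 kcal/mol. Between the conductor-like model and SMD the barrier differs most for acetonitrile: by 0.7 kcal/mol, SMD's being the higher. Charges are IAO charges. The labelled atoms are the ring atoms as drawn, C2, C7, O4, C9, C6 and C8: C2-C7 and C9-O4 break, C2-C8, C6-C9 and O4-C7 each rise to a double bond, and C8-C6 drops to a single bond. Signs aside, the labelled atoms bear 0.22 e more charge at the transition state than at the reactant end of the path. Take 100 steps computed alike whose labelled atoms bear over 0.10 e more charge, signs aside, at the transition state: acetonitrile in the conductor-like model lowers the barrier in 64 of them, leaves it about the same in 21 and raises it in 15; this step is among the 64 with the lower barrier; in SMD acetonitrile lowers this step's barrier.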